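Start at the reactant end of the path, where no bond has begun to change and the two molecules are still unconnected. The step as drawn: `CC(=O)[C:5](C)=[N+:3]=[N-:7].FC(F)(F)[C:1]#[CH:8]>>CC(=O)[C@:5]1(C)[N:3]=[N:7][C:1](C(F)(F)F)=[CH:8]1`. As drawn, from left to right, this step is a 1,3-dipolar cycloaddition of a diazo compound to an alkyne.

Left partner, for my notes: the diazo compound `CC(=O)[C:5](C)=[N+:3]=[N-:7]`. Its carbon, C5, is double-bonded to N3, and N3 is double-bonded to the terminal nitrogen N7. N3 carries the formal plus charge and N7 the formal minus charge. C5 also bears a methyl group and an acetyl group, which puts a carbonyl group directly next to this reacting carbon.

Right partner: the alkyne `FC(F)(F)[C:1]#[CH:8]`. C1 and C8 are joined by the triple bond. C1 bears the trifluoromethyl group, and C8 bears a single hydrogen, so this is a terminal alkyne.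

Now the connections, read off the labels. Two bonds form. The new bond C5-C8 joins the diazo carbon to the hydrogen-bearing alkyne carbon. The new bond N7-C1 joins the terminal nitrogen to the alkyne carbon with the trifluoromethyl group. Mind the pairing here: carbon goes to the CH end, nitrogen to the other end. Nothing breaks outright. C5-N3 drops to a single bond, and C8-C1 goes from triple to double as drawn. N3-N7 is drawn double on both sides of the arrow, and both formal charges are gone on the right.

The product is `CC(=O)[C@:5]1(C)[N:3]=[N:7][C:1](C(F)(F)F)=[CH:8]1`. It has a five-membered ring, running C5, N3, N7, C1, C8 and back to C5. Within that ring, the drawn double bonds are N3-N7 and C1-C8. C5 is now the saturated ring carbon, with four single bonds: to N3, to C8, to the methyl group and to the acetyl group. It is drawn with a defined configuration. The trifluoromethyl group stays on C1, next to N7, and the hydrogen stays on C8, next to C5.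

At the saddle point, the reacting atoms form a ring of five atoms, and the acetyl carbonyl group is s-trans to the reacting C5-N3 double bond.

Energies are electronic, at B3LYP-D3(BJ)/def2-SVP in the gas phase, counted from the complex of the two partners; how far a bond has come means the share made of its change in Wiberg bond order between the path's two ends. 17.3 kcal/mol up to the saddle point, -42.0 kcal/mol from end to end of the path. The saddle point has C5-C8 at 2.21 Å (bond order 0.31) and N7-C1 at 2.28 Å (bond order 0.26). 27%: so far, on the mean, the two forming bonds have come at the saddle point; over 233 steps of the class, computed alike, the median is 27%, and the middle eight tenths run from 23% to 30%: this step lies inside that span. Up to a reaction energy of -44.0 kcal/mol, their median, these steps make up the more downhill half, with saddle points at a median of 25%; the other half at 28%: in this class the bonds have come less far at the saddle points of the more downhill steps; this step is of the less downhill half. Three classes computed alike, in the order of their median reaction energies, each with that median and with the median of how far the bonds have come at its saddle points: this step's class, 233 steps: -44.0 kcal/mol, 27%; a [3,3]-sigmatropic rearrangement of an allylic cyanate or thiocyanate to an isocyanate or isothiocyanate, 162 steps: -29.8 kcal/mol, 38%; a [2+2] cycloreversion of a cyclobutanone to a ketene and an alkene, 32 steps: +22.7 kcal/mol, 52%. Within 4 points of the median of this step's class: there lie eight of ten or more of its steps, and so much a next step of the class has to allow for; less far the more downhill that next step is.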